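The forecaster saw the structures and which bonds change, and it saw no number from the calculation. The reaction as drawn is `c1c(C(C2C(C2(C)C)(C)C)=O)c2c(n1CC1CCOCC1)c(F)c(F)c([c:9]2[F:6])F.C[S-:1]>>CC1(C)C(C(c2cn(c3c(c(F)c([c:9]([S:1]C)c23)F)F)CC2CCOCC2)=O)C1(C)C.[F-:6]`. The change drawn is an attack by an anionic nucleophile at a halogen-bearing aromatic carbon. In the substrate a six-membered ring with four fluorines is fused to a five-membered ring that holds the nitrogen. The nitrogen bears a methylene linked to a six-membered ring with one oxygen. The five-membered ring bears a ketone, and on the other side of its carbonyl stands a cyclopropane with four methyl groups. C9 carries F6 and is bonded to a ring-fusion carbon. The methanethiolate has its negative charge on S1. C9-S1 forms and C9-F6 breaks.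

The forecaster reasoned that the acyl group and the three remaining fluorines should help carry the negative charge in the ring. The indole nitrogen was expected to work against this. The forecaster thought thiolate a soft, weakly basic nucleophile and fluoride a very poor leaving group in the gas phase. It concluded that the adduct at C9 should be shallow at best and that the loss of fluoride should be the hard part. The forecaster pictured one dominant late transition state. Sulfur should sit close to its final distance from C9 there, and C9-F6 should be clearly stretched. The forecaster argued that the anion should bind tightly to the substrate in the gas phase, and that this binding would count against the barrier. It judged that the loss of the strong carbon-fluorine bond and the charge on a small fluoride would be offset by the acceptor pattern of the ring. The forecaster guessed a value for the barrier and a length for each of the two bonds.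

The structures and energies were taken from OrbMol v2, a neural network potential. The scale is gas-phase electronic energy, from the complex of the two partners. For the step as a whole the computation returns a reaction energy of -12.5 kcal/mol, from the first minimum to the last, where the products remain together as one complex. The saddle point itself comes with an 8.5 kcal/mol barrier. The blind guess of 19.0 kcal/mol for the barrier proved 10.5 kcal/mol too high. The start is one located arrangement of the partners, in one conformer, which need not be the lowest.

Now the two bonds in the structure of the saddle point. GFN2-xTB gave charges and Wiberg bond orders. The two bonds there carry a C9-S1 bond order of 0.43 at the saddle point and a C9-F6 bond order of 0.94. Next come the distances, with the new bond in view: it shows C9-S1 measuring 1.77 Å in the path's last minimum and C9-S1 at 2.29 Å in the transition state. The guess of 1.95 Å for C9-S1 proved 0.34 Å too short. The bond to fluorine shows C9-F6 at 1.33 Å at the reactant end of the path and C9-F6 at 1.38 Å at the saddle point. The forecast of 1.75 Å for C9-F6 came out 0.37 Å too long. The potential stands in for ωB97M-V with def2-TZVPD. One shift fitted to DFT on steps of this kind lowered the energy of the saddle point by three tenths of a kcal/mol.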